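The question is which bonds change between which atoms in `CN(C)C(=O)[CH:3]=[N+:7]=[N-:5].COC(=O)C[C:2]#[CH:1]>>COC(=O)C[C:2]1=[CH:1][N:5]=[N:7][C@@H:3]1C(=O)N(C)C`, and what sits at the reacting atoms.

C3 carries one hydrogen and the carbonyl carbon of a dimethylamide group, C2 carries a methylene group that links it to a methyl ester group, and C1 carries one hydrogen. As drawn, from left to right, this step is a 1,3-dipolar cycloaddition of a diazo compound to an alkyne.

The diazo compound is `CN(C)C(=O)[CH:3]=[N+:7]=[N-:5]`: C3 is double-bonded to N7, N7 is double-bonded to the end atom N5, and the drawing puts a formal positive charge on N7 and a formal negative charge on N5. The alkyne is `[CH:1]#[C:2]CC(=O)OC`, with C1 at its open end and C2 as the inner carbon of the triple bond.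

Two bonds form. C3-C2 joins the diazo carbon to the alkyne carbon that bears the methylene group, and N5-C1 joins the end nitrogen to the alkyne carbon that bears hydrogen. C3-N7 drops to a single bond. C2-C1, a triple bond in the alkyne, is a double bond in the product. The product `COC(=O)C[C:2]1=[CH:1][N:5]=[N:7][C@@H:3]1C(=O)N(C)C` holds a five-membered ring of C3, C2, C1, N5 and N7, and its drawing has formal charges on neither nitrogen. C3 is a stereocentre in the product, drawn with one configuration.

No structure was relaxed in a solvent model: each such model acts on the gas-phase geometries as they are; one level serves throughout, B3LYP-D3(BJ)/def2-SVP, and the energies are electronic; a barrier is counted from the separated molecules. This step's barrier stands at 10.3 kcal/mol in the gas phase and at 13.1 kcal/mol in a conductor-like polarizable continuum model of toluene; that makes a shift of +2.8 kcal/mol. Looking at all 739 counted steps of this class, the median of the shifts is +1.0 kcal/mol, and +0.1 kcal/mol to +1.7 kcal/mol is the span of eight in ten; this step is one of the counted; it lies above that span. When a further step of the class is taken up, to get the barrier in the conductor-like model of toluene, add 1.0 kcal/mol to the one in the gas phase; the margin that goes with the estimate is 0.9 kcal/mol, the span's greatest distance from the median; the margin is on the shift alone, not on how true the continuum model is; the margin of this class is larger than half of its median shift (0.9 kcal/mol against 1.0 kcal/mol): in eight of ten counted steps the barrier shifts the same way, by +0.1 kcal/mol at one end and +1.7 kcal/mol at the other, so the class gives the direction and not the size. This step's barrier by the rule is 10.3 kcal/mol plus 1.0 kcal/mol, which is 11.3 kcal/mol; the calculation in the conductor-like model of toluene gives 13.1 kcal/mol, so that 1.8 kcal/mol lies between the two, outside the margin; with nothing added the gap would be 2.8 kcal/mol.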